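Here is our molecule on the board: `C[C:2]([C:1]([NH:3][c:7]1cc2c(N3CCc4ccccc43)ncnc2cc1O[C@@H]1CCOC1)=[O:4])=[CH2:5]`. We begin at the far end, at the tetrahydrofuran ring, and follow its stereogenic carbon through an ether oxygen into the benzene half of a quinazoline. The pyrimidine half of that quinazoline carries an indoline, attached through the indoline nitrogen, and we leave that whole region behind us as we walk on. On the benzene half, the carbon bearing the ether oxygen has C7 as its neighbour, and C7 carries N3. From N3 we have H3 and the carbonyl carbon C1. C1 bears O4 and C2, and C2 holds a methyl group and the terminal methylene C5. Our moving part is C1-N3, with O4 and C2 at its carbon end and C7 and H3 at its nitrogen end. No bond forms or breaks: this is a turn about the bond from carbon to nitrogen in an N-aryl amide. We now mark the two ends of the axis on the board and ask what the calculation has to tell us. The source of both energies and geometries is OrbMol v2 (a neural network potential). Which group faces O4 at each end of the motion? What happens to C1-N3 and C1-O4 at the top of the turn? Does N3 keep its geometry along the way? Do the alkene and the quinazoline sit still while the amide turns?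

Before the turn C7 stands on the side of O4, and after the turn H3 does. The dihedral angle O4-C1-N3-H3 runs from about 175° before the turn to 72° in the transition state and to about 10° after the turn. The torsion angle O4-C1-N3-C7 reads -61° in the transition structure, against about -5° before the turn and about -165° after the turn. At the transition state both groups on N3 lean toward O4, one on each face of the carbonyl plane. C1-N3 is 1.44 Å at the saddle, against 1.36 Å before the turn and 1.37 Å after the turn. C1-O4 measures 1.20 Å at the saddle, against 1.22 Å before the turn and 1.22 Å after the turn. The angle sum at N3 moves from 360° through about 345° at the saddle point to 360°. Just one of the two paths over the top was followed. Now we look outward from the axis, toward the alkene. A turn about C2-C1 comes with the motion. The tilt about C2-C1, counted from flat, reads about 5° at the transition state, against about 35° before the turn and about 50° after the turn. On the nitrogen side, the quinazoline joins in. A turn about N3-C7 comes with the motion. OrbMol v2 imitates ωB97M-V/def2-TZVPD. We turn to the energies at the end of the board. Counting starts at the first minimum, with gas-phase electronic energy. The turn costs a barrier of 15.3 kcal/mol. The barrier belongs to a single initial conformer. The step ends 5.2 kcal/mol above its start. The board closes with a return barrier of 10.1 kcal/mol.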